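Groups on the reacting atoms, as drawn in `C/[C:8](N)=[N:6]\[C:2](N)=[N:1]/O>>C[C:8]1(N)[N:1](O)[C:2](N)=[N:6]1`: C8 carries a methyl group and an amino group, C2 carries an amino group, N1 carries a hydroxyl group, and N6 is bonded to C8 and C2 alone. Its class: steps of two public data sets, computed anew, in which bonds between the same elements form, break and change their order in the same pattern.

The reactant is an uncharged open chain with four backbone atoms, C8, N6, C2 and N1, carbon and nitrogen in turn. C8-N6 is drawn as a double bond, C2-N6 as a single bond and C2-N1 as a double bond. C8 and N1 are the two ends of that chain, and in the reactant they are not bonded to each other. None of the four backbone atoms carries a hydrogen of its own: all the hydrogens belong to the methyl group, the two amino groups and the hydroxyl group.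

In this step C8-N1 forms and joins the two chain ends, so the chain closes on itself. C8-N6 drops to a single bond, C2-N1 drops to a single bond, and C2-N6 rises to a double bond. No bond breaks, no atom leaves and no hydrogen changes place, so the product is an isomer of the reactant. At the saddle point the reacting atoms form a ring of four atoms.

New in the product is a ring of four atoms, two carbons and two nitrogens in turn, with one double bond in it, C2-N6. C8 now bears the methyl group, the amino group and two ring nitrogens; N1 bears its hydroxyl group and two ring carbons; C2 keeps its amino group.

Counted from the minimum at the reactant end of the path: electronic energies, gas phase, geometries from B3LYP-D3(BJ)/def2-SVP throughout. The barrier of this step: 44.3 kcal/mol at B3LYP/def2-SVP; 44.1 kcal/mol at B3LYP-D3(BJ)/def2-SVP; the move, -0.2 kcal/mol. The class's own record, 33 steps computed alike: a median move of -0.2 kcal/mol, eight of ten from -0.5 kcal/mol to +0.1 kcal/mol: this step lies inside that span. Between B3LYP/def2-SVP and B3LYP-D3(BJ)/def2-SVP the class's median move is small, -0.2 kcal/mol: on a next step of this class computed alike it is the allowance that counts: 0.3 kcal/mol around the barrier at B3LYP/def2-SVP with the median added, as in eight of ten or more of these steps. For this step the sum is 44.1 kcal/mol and the barrier at B3LYP-D3(BJ)/def2-SVP 44.1 kcal/mol: 0.0 kcal/mol apart, within the allowance; without the median added the miss is 0.2 kcal/mol; this step is itself among the 33 steps counted.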